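In `Cl[C:8]1=[CH:3][CH:10]=[CH:12][CH2:7][CH2:9]1.CN1C(=O)[CH:11]=[CH:4]C1=O>>Cl[c:8]1[cH:3][cH:10][cH:12][cH:7][cH:9]1.CN1C(=O)[CH2:11][CH2:4]C1=O`, which bonds have to be made and broken, and how high is the barrier?

As drawn, from left to right, this step is a transfer of two hydrogens from a dihydroarene to an alkene, drawn as one step.

Two bonds have to break, H7-C7 and C9-H9, and two have to form, H7-C11 and H9-C4. Start with the molecule that loses the two hydrogens, `Cl[C:8]1=[CH:3][CH:10]=[CH:12][CH2:7][CH2:9]1`. It is a six-membered carbon ring, running C8, C3, C10, C12, C7, C9 and back to C8, with C8-C3 and C10-C12 drawn as double bonds. C8 carries the chlorine, and C3, C10 and C12 carry one hydrogen each. C7 and C9 are neighbouring methylene carbons: C7 bears H7 and a second hydrogen, C9 bears H9 and a second hydrogen, and C9 is the ring neighbour of the chlorine-bearing C8.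

The molecule that takes up the hydrogens is `CN1C(=O)[CH:11]=[CH:4]C1=O`, a five-membered ring of one nitrogen, two carbonyl carbons, C11 and C4. The nitrogen carries a methyl group and stands between the two carbonyl carbons. C11 and C4 are joined by a double bond, each carries one hydrogen, and each is bonded to one carbonyl carbon.

H7 ends on C11 and H9 ends on C4, and C11-C4 drops to a single bond. That gives `CN1C(=O)[CH2:11][CH2:4]C1=O`, in which C11 and C4 are methylene carbons, each with one new hydrogen. In the six-membered ring, C7-C9, C7-C12, C9-C8 and C3-C10 gain double-bond character, and C8-C3 and C10-C12, drawn double in the reactant, become bonds of a benzene ring. That ring is `Cl[c:8]1[cH:3][cH:10][cH:12][cH:7][cH:9]1`, with the chlorine on C8 and one hydrogen each on C7 and C9.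

Both barriers count from the separated molecules, at B3LYP-D3(BJ)/def2-SVP, with geometries and harmonic frequencies of that level, as ideal gases at 298.15 K and 1 atm each; in this class two molecules meet at the saddle point. A Gibbs free energy of activation adds to the electronic barrier the changes in zero-point energy, thermal enthalpy and, times minus the temperature, entropy. The barrier goes from 15.8 kcal/mol in electronic energy to 24.8 kcal/mol in free energy: by +9.0 kcal/mol. The entropy term alone comes to +12.9 kcal/mol: at the saddle point two molecules move as one unit, and free motion has turned into vibration. In the 33 reactions counted for this class the median correction is +8.8 kcal/mol, four in five from +8.5 kcal/mol to +9.8 kcal/mol; here it lies inside that range. Among these reactions a correction of +8.8 kcal/mol brought the electronic barrier to the one in free energy, within a margin of 1.0 kcal/mol, in at least four cases in five. 15.8 kcal/mol plus 8.8 kcal/mol makes 24.6 kcal/mol; computed: 24.8 kcal/mol; the gap, 0.2 kcal/mol, lies inside the margin. B3LYP-D3(BJ)/def2-SVP puts this step's electronic barrier too low: on the same geometries ωB97M-V/def2-TZVP gives 27.5 kcal/mol.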